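Given the step `C/[N:8]=[CH:7]/C.[H]/[N:6]=[CH:3]\N>>C[N:8]1[C@H:3](N)[NH:6][C@H:7]1C`, which bonds change, what barrier do two kinds of calculation give it, where does it stand among its class, and what is to be allowed for on a next step of that class?

C7-N6 forms and N8-C3 forms. C7-N8 drops to a single bond, and C3-N6 drops to a single bond. A class means here the same pattern of bonds that form, break or change their order, between the same elements; its members are steps of two public data sets, computed anew.

One reactant, `C/[CH:7]=[N:8]/C`, is an imine. Its double bond joins C7 to N8. C7 carries a methyl group and one hydrogen, and N8 carries a methyl group. The other reactant, `[H]/[N:6]=[CH:3]\N`, is formamidine. Its double bond joins C3 to N6. C3 carries an amino group and one hydrogen, and N6 carries one hydrogen. The amino nitrogen is attached to C3 on both sides of the reaction and has no bond on the list of changes. Each new bond joins the carbon of one molecule to the nitrogen of the other: C7 of the imine goes to N6 of formamidine, and C3 of formamidine goes to N8 of the imine. Neither molecule loses an atom, and no hydrogen moves from one atom to another. At the saddle point the reacting atoms form a ring of four atoms. The product, `C[C@@H:7]1[NH:6][C@@H:3](N)[N:8]1C`, holds a new four-membered ring of two carbons and two nitrogens, in which C3 bears the amino group and a hydrogen, C7 a methyl group and a hydrogen, N8 a methyl group and N6 a hydrogen.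

Electronic energies in the gas phase, barriers from the separated molecules; both levels on geometries from B3LYP-D3(BJ)/def2-SVP. This step's barrier is 43.2 kcal/mol at M06-2X/def2-TZVP and 42.3 kcal/mol at ωB97M-V/def2-TZVP: it moves by -0.9 kcal/mol. The 31 steps of its class computed alike show -1.2 kcal/mol in the median for that change, eight of ten between -1.6 kcal/mol and -0.9 kcal/mol: this step lies at the upper edge of that span. Add the class's median to a barrier at M06-2X/def2-TZVP: in eight of ten or more of these steps the sum lay within 0.4 kcal/mol of the barrier at ωB97M-V/def2-TZVP; on a next step of the class allow for as much. For this step the sum is 42.0 kcal/mol and the barrier at ωB97M-V/def2-TZVP 42.3 kcal/mol: 0.3 kcal/mol apart, within the allowance; taken as it is, the barrier at M06-2X/def2-TZVP misses that at ωB97M-V/def2-TZVP by 0.9 kcal/mol; this step is itself among the 31 steps counted.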